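`C[C:5](=[O:4])[N:1](c1ccc([N+](=O)[O-])cc1)[SiH3:3]`

Take the structure in front of you and start with what sits on each reacting atom. N1 carries three groups: the silyl group with Si3, a benzene ring with a nitro group opposite N1, and the carbonyl carbon C5. C5 in turn carries a methyl group and its double bond to O4. Si3 carries three hydrogens besides N1. Here is the step as drawn: `C[C:5](=[O:4])[N:1](c1ccc([N+](=O)[O-])cc1)[SiH3:3]>>C/[C:5]([O:4][SiH3:3])=[N:1]\c1ccc([N+](=O)[O-])cc1`.

Compare the two sides with me. On the left, O4 has C5 as its one neighbour and N1 has three neighbours; on the right, O4 has C5 and Si3 and N1 has two. So Si3-O4 forms and Si3-N1 breaks. N1-C5 rises to a double bond and C5-O4 drops to a single bond. N1 keeps its ring, C5 keeps its methyl group, and Si3 keeps its hydrogens. N1 and O4 are both bonded to C5, so Si3 moves between two atoms that share a neighbour. What kind of step is this? As drawn, from left to right, this step is a 1,3-shift of a silyl group from nitrogen to oxygen.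

Before you walk along the path, fix the conventions: unless something else is named, an energy here is an electronic energy at B3LYP-D3(BJ)/def2-SVP in the gas phase, and a barrier is counted from the minimum at the reactant end of the path. Also, the bond orders are of Wiberg's kind, in the IAO basis and the charges are IAO charges. The path has a single stage.

Where does the transition state lie? The transition state lies at 42% of the stretch of the path in which the bonds change. Turn to Si3 and its two bonds there, Si3-O4 and Si3-N1: 42% into the stretch of the path in which the bonds change, the electronic energy at B3LYP-D3(BJ)/def2-SVP in the gas phase stands at 11.4 kcal/mol above the minimum at the reactant end of the path; Si3-O4 is 1.94 Å long (bond order 0.44), Si3-N1 is 2.04 Å long (0.45).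

How high is the climb? The calculation gives a barrier of 11.4 kcal/mol in electronic energy above the minimum at the reactant end of the path at B3LYP-D3(BJ)/def2-SVP in the gas phase. Beside it stands a barrier of 10.1 kcal/mol in electronic energy above the minimum at the reactant end of the path at ωB97M-V/def2-TZVP//B3LYP-D3(BJ)/def2-SVP in the gas phase.

And how far has the change in bond order come at the transition state? The two forming and breaking bonds have made 51% of their change in bond order at the transition state, on average: by that measure (under 40% early, over 60% late) it is central; where it lies on the way, in per cent of the stretch, is another measure.

Keep C5 in mind as well: N1 and O4 stay bonded to it on both sides of the drawing. Then look once more at Si3-O4 and Si3-N1: 99% into the stretch of the path in which the bonds change, the electronic energy at B3LYP-D3(BJ)/def2-SVP in the gas phase stands at 2.8 kcal/mol above the minimum at the reactant end of the path; Si3-O4 is 1.74 Å long (bond order 0.69), Si3-N1 is 2.59 Å long (0.11).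

Note that the point at 99% of that stretch is not the path's end: its energy stands 2.0 kcal/mol above the minimum at the product end of the path. The step carries a reaction energy in electronic energy between the minima at the two ends of the path at B3LYP-D3(BJ)/def2-SVP in the gas phase that comes to 0.8 kcal/mol.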